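I begin with what is drawn: `O(C)c1cc(OC)cc2c1[C@@H](C)[C:3](=[CH2:7])C(=O)O2.C[CH:8]C>>O(c1cc2c([C@H]([C:3](C(O2)=O)[CH2:7][CH:8](C)C)C)c(c1)OC)C`. C7 is a bare methylene end. C3 bears the ring carbonyl group and the ring carbon with the methyl group. C8 carries two methyl groups and the radical site.

The change drawn is an addition of a carbon radical to the methylene end of an alkene that bears a carbonyl group.

Which bonds change? One bond forms, C7-C8. C7-C3 becomes single.

What would I look for from the structures alone? The forecaster reasoned that the isopropyl radical would have a high-lying singly occupied orbital. It expected the carbonyl group to give the alkene a low-lying acceptor orbital. The forecaster thought that the unsubstituted methylene end would be easy to reach. It expected a strongly exothermic step, because a new single bond between carbons would replace the second bond of the alkene and a stabilised radical would form on C3. That should give an early transition state with a long forming bond. The forecaster reasoned that binding between the partners would remain at the saddle point, and it expected an easy step with a real barrier.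

Now the geometry. I begin with the reactant, which has a C7-C3 length of 1.33 Å at the start of the path. The transition state has a C7-C8 separation of 2.36 Å at the saddle and C7-C3 at 1.35 Å in the transition state. The guess of 2.35 Å for C7-C8 came out 0.01 Å too short. The product has C7-C8 of length 1.55 Å at the end of the path and C7-C3 at 1.49 Å at the path's product end.

Now I need energies. The zero is the complex of both partners, with gas-phase electronic energy. A neural network potential named OrbMol v2 provided both geometries and energies.

How high is the climb? The computation finds a barrier of 4.1 kcal/mol. The blind forecast of 6.0 kcal/mol for the barrier came out 1.9 kcal/mol too high. The barrier starts from one conformer and arrangement of the partners, and a lower one may exist.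

Where does the step finish? I get a reaction energy of -29.0 kcal/mol between the minima at either end. The potential was built to copy ωB97M-V in def2-TZVPD.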